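A: Begin with what the forecaster had: the drawn reaction `C[O:9][CH2:7]C[O:3][N:6]=O>>C1[O:3][CH2:7]1.C[O:9][N:6]=O`, the list of bonds that change, the method and the medium. It had no geometry and no number from the calculation.

B: And what do the drawings alone say?

A: The reactant `C[O:9][CH2:7]C[O:3][N:6]=O` is an open chain. The products are a three-membered ring, `C1[O:3][CH2:7]1`, and `C[O:9][N:6]=O`. O9-N6 forms and C7-O3 forms. O3-N6 breaks and C7-O9 breaks. The four reacting atoms C7, O3, N6 and O9 make a ring of four atoms at the transition state.

B: How did the forecaster reason from that to a barrier?

A: The forecaster pictured O3 attacking C7 opposite the departing O9. It reasoned that the same O9 would have to turn a lone pair toward N6 while N6 still held on to O3. The forecaster judged that one four-centre arrangement could serve neither displacement well, so it expected a high barrier. It expected that barrier to exceed what a plain ring closure or a plain nitrosyl shift would cost alone.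

B: And the geometry of the saddle point?

A: The forecaster argued that the four bonds would share the change. On that ground it expected C7-O3 to be only partly made. It expected O3-N6 to be stretched beyond its normal length but not yet severed. For the position, the guess was a central transition state.

B: Then the calculated geometry. What does the four-atom ring look like?

A: The calculation gives 1.83 Å for O9-N6 and 2.01 Å for C7-O3 and 2.09 Å for O3-N6 and 2.23 Å for C7-O9 at the transition state.

B: Lengths of different kinds of bond are awkward to set side by side. Are there bond orders?

A: Yes, with one convention: by bond order is meant the Wiberg bond order in the IAO basis, by charge the IAO charge, at B3LYP-D3(BJ)/def2-SVP on the data set's geometries. For the two forming bonds the calculation gives an O9-N6 bond order of 0.55 at the transition state and a C7-O3 bond order of 0.49. For the two breaking bonds, the bond order of O3-N6 at the transition state, 0.29, and that of C7-O9, 0.29, are about the same.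

B: How far has each bond come, as a share of its own change?

A: For the forming pair: O9-N6 has made 50% of its change in bond order at the transition state, and C7-O3 has made 50% of its change in bond order. For the breaking pair: O3-N6 has made 73% of its change in bond order, and C7-O9 has made 71% of its change in bond order. Over the whole ring, on average the four forming and breaking bonds stand at 61% of their change in bond order.

B: Where does the charge sit on the two oxygen atoms?

A: The calculation shows O3 with a charge of -0.48 e and O9 with a charge of -0.41 e.

B: Now the energies. Which convention applies?

A: For everything that comes next, barriers are counted from the reactant as the data set optimised it on its own; unless something else is named they are given in electronic energy, in the gas phase, at B3LYP-D3/TZVP. The energies are the RGD1 data set's own, at B3LYP-D3/TZVP; the set assigned the saddle point to this reaction with a trained classifier and reports no path followed from it at a DFT level; bond orders and charges are ours, at B3LYP-D3(BJ)/def2-SVP on the data set's geometries.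

B: How high is the saddle point?

A: The calculation gives a barrier of 78.7 kcal/mol in electronic energy at B3LYP-D3/TZVP in the gas phase (above the reactant as the data set optimised it on its own).

B: And the two sides against each other?

A: The calculation gives a reaction energy of 28.7 kcal/mol in electronic energy at B3LYP-D3/TZVP in the gas phase (between the molecules of the two sides, each as the data set optimised it on its own). For the back reaction it gives a 50.0 kcal/mol reverse barrier in electronic energy at B3LYP-D3/TZVP in the gas phase (above the separate products, each as the data set optimised it on its own).

B: Then the verdicts, guess by guess. The forming carbon-oxygen bond?

A: On that length, the blind forecast of 2.05 Å for C7-O3 at the transition state came out 0.04 Å too long, which counts as a hit.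

B: The breaking oxygen-nitrogen bond?

A: There, the forecast of 1.75 Å for O3-N6 came out 0.34 Å too short.

B: The position of the transition state?

A: On the position, the blind forecast that the transition state would be central does not hold: the saddle point is late.

B: And the height?

A: On the height, the blind forecast of 55.0 kcal/mol for the barrier in electronic energy at B3LYP-D3/TZVP in the gas phase (above the reactant as the data set optimised it on its own) came out 23.7 kcal/mol too low.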